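A forecaster working blind had the two structures, the bonds that change, the level, the medium and the question; it had no number of the calculation, neither an energy nor a distance. The reaction as drawn is `[CH2:7]=[N+:9]=[N-:5].C1CC[C:8](C2OCCO2)=[CH:4]C1>>C1CC[C@:8]2(C3OCCO3)[N:5]=[N:9][CH2:7][C@@H:4]2C1`. As drawn, from left to right, this step is a 1,3-dipolar cycloaddition of a diazo compound to an alkene. Partner A is `[CH2:7]=[N+:9]=[N-:5]`, which bears N5, C7 and N9, and partner B is `[CH:4]1=[C:8](C2OCCO2)CCCC1`, which bears C4 and C8.

Partner A is a chain of three heavy atoms, with the methylene carbon C7 at one end, N9 in the middle and N5 at the other end. Formal charges sit on both nitrogen atoms, positive on N9 and negative on N5. Partner B is a six-membered carbon ring with one ring double bond, C4-C8. C4 carries a hydrogen atom, and C8 carries a dioxolane ring, joined through the carbon that stands between its two oxygen atoms. Two bonds form, C7-C4 and N5-C8, and they close a five-membered ring that holds C8, N5, N9, C7 and C4. C7-N9 drops to a single bond, and C4-C8 drops to a single bond. In the product, N5 and N9 are joined by a double bond, the new ring shares C4-C8 with the old six-membered ring, and C8 has four neighbours other than hydrogen.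

The forecaster reasoned that no carbonyl group conjugated to the alkene would polarize it and lower the barrier. It judged that the acetal group would be mildly withdrawing at best. It thought that the cyclohexene ring would resist the pyramidalization needed at C4 and C8. The forecaster concluded that the barrier should stand above those of activated alkenes. C7-C4 was expected to be the shorter forming bond because it would join the nucleophilic dipole carbon to the unhindered alkene carbon. N5-C8 was expected to be the longer one, since C8 would be turning into a quaternary centre. Both bonds should remain extended at the transition state, and the alkene carbons should be only partly pyramidalized. The forecaster inferred that a strongly exothermic step of this kind should have an early transition state.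

For the calculation, the level is ωB97M-V/def2-TZVP//B3LYP-D3(BJ)/def2-SVP in the gas phase, the energies are given in electronic energy and a barrier is counted from the complex of the two partners, unless something else is named. The path runs in one stage, through a saddle point with a single imaginary frequency of 482i cm-1. The energy balance of the step comes out as a reaction energy of -34.2 kcal/mol between the minima at the two ends of the path, in electronic energy at ωB97M-V/def2-TZVP//B3LYP-D3(BJ)/def2-SVP in the gas phase. The climb to the saddle point comes to a barrier of 22.8 kcal/mol above the complex of the two partners, in electronic energy at ωB97M-V/def2-TZVP//B3LYP-D3(BJ)/def2-SVP in the gas phase. The blind forecast of 16.0 kcal/mol for the barrier in electronic energy above the complex of the two partners at ωB97M-V/def2-TZVP//B3LYP-D3(BJ)/def2-SVP in the gas phase proved 6.8 kcal/mol too low.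

Geometry comes next, and the optimised structure has C7-C4 measuring 2.22 Å at the transition state, beside C7-C4 measuring 1.54 Å at the product end of the path. The blind forecast of 2.22 Å for C7-C4 at the transition state proved exactly right, which counts as a hit. The second forming bond appears with N5-C8 measuring 2.31 Å, beside N5-C8 measuring 1.51 Å at the product end of the path. The blind forecast of 2.50 Å for N5-C8 at the transition state proved 0.19 Å too long.

The frontier orbitals of the separate partners come into view here: the gap from the HOMO of partner A to the LUMO of partner B at B3LYP-D3(BJ)/def2-SVP, 6.6 eV, is larger than the gap from the HOMO of partner B to the LUMO of partner A at B3LYP-D3(BJ)/def2-SVP, 5.1 eV. For all that concerns charge and bond order, by bond order is meant the Wiberg bond order in the IAO basis, by charge the IAO charge, at B3LYP-D3(BJ)/def2-SVP. Charge passes between the partners at the saddle point: partner A has given up 0.06 e of charge at the transition state, and partner B has taken up 0.06 e of charge at the transition state. On partner A the calculation pairs C7 with a charge of -0.42 e at the reactant end of the path with C7 with a charge of -0.27 e at the transition state.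

At the saddle point the new bonds carry a C7-C4 bond order of 0.37 and an N5-C8 bond order of 0.27. The bonds already present in the partners carry a C7-N9 bond order of 1.30, a C4-C8 bond order of 1.52 and an N9-N5 bond order of 2.27. Set against the whole path, C7-C4 stands at 37% of its change in bond order, and N5-C8 stands at 28% of its change in bond order. The two forming bonds have made 33% of their change in bond order on average. The blind forecast that the transition state would be early holds: this is an early transition state.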